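What could the forecaster see, and what was hidden from it? It saw two drawn molecules, the bonds that change, the method and the medium; it saw no energy, no length and no bond order. To name the molecules: partner A is `[CH:3]#[N+:1][CH2-:6]`, which bears N1, C3 and C6, and partner B is `C[N:5](C)/[CH:8]=[CH:7]/C=O`, which bears N5, C7 and C8. As drawn, partner A carries a formal negative charge on its methylene carbon C6 and a formal positive charge on N1. In partner B the dimethylamino nitrogen N5 sits on C8, and the formyl group sits on C7. C3-C8 forms and C6-C7 forms, so a five-membered ring closes in the product `CN(C)[C@H]1C=NC[C@@H]1C=O`.

How did the reasoning go from there? The forecaster reasoned, probably mistakenly, that the methylene carbon of partner A would act as the nucleophilic end of the dipole; in this nitrile ylide that end is usually taken to be C3. It mistook the formyl-bearing carbon C7 for the one that would best take up electron density, which in this alkene is the amine-bearing C8, and so reasoned that the bond to C7 should be the shorter of the two new bonds at the saddle point. On that premise, the forecaster thought that the bond to the amine-bearing carbon would be the longer one, because that carbon seemed to it less ready to bond. The forecaster argued that the amino group would blunt the electrophilic character of the alkene, so that a barrier should remain. It reasoned that two pi bonds would be traded for two sigma bonds with a strong release of energy, so that the transition state should come early.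

What has to be known to test the geometry? The two forming distances at the saddle point, where the formyl group is s-cis to the reacting double bond, come to hand at once. The optimised structure has C3-C8 at 2.22 Å at the transition state. On this distance, the forecast of 2.45 Å for C3-C8 was 0.23 Å too long. What of the other contact? The same structure shows C6-C7 at 2.51 Å. The forecast of 2.20 Å for C6-C7 was 0.31 Å too short.

How far have the bonds come by then? That question needs a definition: the bond orders are of Wiberg's kind, in the IAO basis and the charges are IAO charges, at B3LYP-D3(BJ)/def2-SVP. By this count C3-C8 has made 36% of its change in bond order at the transition state, and C6-C7 has made 24% of its change in bond order. Where on the path does the saddle point lie? The blind forecast that the transition state would be early holds: the saddle point is early.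

How high is the climb? A convention has to be fixed for that: what follows is electronic energy at PBE0-D3(BJ)/def2-TZVP on geometries from B3LYP-D3(BJ)/def2-SVP in the gas phase wherever nothing else is named, with each barrier counted from the separated molecules. The whole reaction comes with a -59.8 kcal/mol reaction energy in electronic energy between the separate, relaxed molecules of the two sides at PBE0-D3(BJ)/def2-TZVP//B3LYP-D3(BJ)/def2-SVP in the gas phase. The calculation finds a barrier of 4.8 kcal/mol in electronic energy above the separated molecules at PBE0-D3(BJ)/def2-TZVP//B3LYP-D3(BJ)/def2-SVP in the gas phase. As for that height, the blind forecast of 10.0 kcal/mol for the barrier in electronic energy above the separated molecules at PBE0-D3(BJ)/def2-TZVP//B3LYP-D3(BJ)/def2-SVP in the gas phase was 5.2 kcal/mol too high.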